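At the reactant end of the path two separate molecules stand side by side, the azide `[N-]=[N+]=Nc1ccccc1Cl` and the alkene `C=C(C)[N+](=O)[O-]`, and the step as drawn is `Clc1ccccc1[N:7]=[N+:5]=[N-:1].C[C:9]([N+](=O)[O-])=[CH2:8]>>C[C@:9]1([N+](=O)[O-])[N:7](c2ccccc2Cl)[N:5]=[N:1][CH2:8]1`. As drawn, from left to right, this step is a 1,3-dipolar cycloaddition of an azide to an alkene. In the azide a chain of three nitrogen atoms runs from N7 through N5 to N1. N7 is bonded to a benzene ring, and the ring carbon next to that bond carries a chlorine atom. As drawn, N5 bears a formal positive charge and N1 a formal negative charge. In the alkene, C9 carries a methyl group and a nitro group and is double-bonded to C8, a methylene end. The drawn product `C[C@@:9]1([N+](=O)[O-])[CH2:8][N:1]=[N:5][N:7]1c1ccccc1Cl` has a new ring of five atoms, made up of the three nitrogen atoms and the two alkene carbons. In that ring N7 has single bonds to N5 and C9 and still holds the chlorophenyl group, N5 and N1 share a double bond, and C8 is bonded to N1 and C9. The formal charges on N5 and N1 are gone from the drawing, while the methyl and nitro groups stay on C9, which is now a stereocentre. Two new bonds are drawn: N7-C9 forms and N1-C8 forms. C9-C8 drops to a single bond, and N7-N5 drops to a single bond.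

Energies are given in electronic energy at B3LYP-D3(BJ)/def2-SVP in the gas phase, unless something else is named, and a barrier is counted from the complex of the two partners. By bond order is meant the Wiberg bond order in the IAO basis. What distances and bond orders do the pairs N7, C9 and N1, C8 show on the climb? At 25% of the stretch of the path in which the bonds change the electronic energy at B3LYP-D3(BJ)/def2-SVP in the gas phase is 15.2 kcal/mol above the complex of the two partners, with N7-C9 at 2.34 Å (bond order 0.13), N1-C8 at 2.23 Å (0.21). Where does the transition state lie? The transition state comes at 43% of the stretch of the path in which the bonds change. The two forming bonds have made 36% of their change in bond order at the transition state, on average: by that measure (under 40% early, over 60% late) it is early; where it lies on the way, in per cent of the stretch, is another measure. Along the path the bonds change in one stage. How high is the barrier at that saddle point? The calculation finds a barrier of 18.3 kcal/mol in electronic energy above the complex of the two partners at B3LYP-D3(BJ)/def2-SVP in the gas phase. Right beside it stands a barrier of 22.1 kcal/mol in electronic energy above the complex of the two partners at ωB97M-V/def2-TZVP//B3LYP-D3(BJ)/def2-SVP in the gas phase. What lengths and bond orders do N7-C9 and N1-C8 have further along the path? At 74% of the stretch of the path in which the bonds change the electronic energy at B3LYP-D3(BJ)/def2-SVP in the gas phase is 4.9 kcal/mol above the complex of the two partners, with N7-C9 at 1.87 Å (bond order 0.64), N1-C8 at 1.61 Å (0.87). At 74% of that stretch the path is not yet at its end: the energy there lies 23.3 kcal/mol above the minimum at the product end of the path. The step has a -18.4 kcal/mol reaction energy in electronic energy between the minima at the two ends of the path at B3LYP-D3(BJ)/def2-SVP in the gas phase.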